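`CC(C)C[C:10]([C:6](C)=[O:5])=[C:1]=[O:9].[CH:8]#[CH:4]>>CC(C)C[c:10]1[c:6](C)[o:5][cH:8][cH:4][c:1]1=[O:9]`

`C[C:6](=[O:5])[C:10](C(F)(F)F)=[C:1]=[O:9].[CH:8]#[CH:4]>>C[c:6]1[o:5][cH:8][cH:4][c:1](=[O:9])[c:10]1C(F)(F)F`

The pair shown is made of two reactions of a single class: each time, from left to right as drawn, a [4+2] cycloaddition of an alpha-oxoketene with an alkyne to a 4H-pyran-4-one.

The single change between the two reactions is the group on C10: an isobutyl group, bonded through its methylene carbon, in the isobutyl member, and a trifluoromethyl group, bonded through its carbon, in the trifluoromethyl member. The left-hand side of each reaction holds two molecules, the alkyne and an open-chain ketene. In the ketene, C10 is doubly bonded to C1, C1 is doubly bonded to O9, and C10 also bears C6, the carbonyl carbon of an acetyl group with O5 as its oxygen. The right-hand side of each reaction is one molecule with a six-membered ring. Its ring runs through O5, C8, C4, C1, C10 and C6. Two bonds are new in both members: O5-C8 and C1-C4. Gone are the double bonds O5-C6 and C10-C1, each of which drops to a single bond, and the triple bond C8-C4, which is a double bond on the right-hand side. C6-C10 rises to a double bond. On both sides the changed group stands directly on C10, an atom whose bonds to C1 and C6 change; C10 itself is an end of neither new bond, and C1, next to it, is an end of C1-C4.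

What is compared throughout is the reaction energy at B3LYP-D3(BJ)/def2-SVP in the gas phase; for both members the reaction energy is taken between the separate, relaxed molecules of the two sides, right-hand side less left-hand side; neither kind of energy has structures of its own: structures and harmonic frequencies are those of B3LYP-D3(BJ)/def2-SVP; which member has the lower, that is the more negative, reaction energy is said only for differences above 1.0 kcal/mol; free energy is meant at 298.15 K, with each molecule as an ideal gas at 1 atm; two molecules end as one in both reactions: translation and rotation are given up for vibration, a loss of entropy that the free energy counts and the electronic energy does not.

In electronic energy the isobutyl member shows a reaction energy of -65.8 kcal/mol, the trifluoromethyl member one of -63.4 kcal/mol; the difference comes to 2.4 kcal/mol, and the lower value belongs to the isobutyl member.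

Taken in free energy, the reaction energy is -46.9 kcal/mol in the isobutyl member's case and -45.9 kcal/mol in the trifluoromethyl member's: a difference of 1.0 kcal/mol, too close to call.

Run the trifluoromethyl member's reaction forwards and the isobutyl member's backwards, on paper: the energy of that exchange is the trifluoromethyl member's reaction energy less the isobutyl member's.

From electronic energy to free energy, +18.9 kcal/mol is the shift of the isobutyl member's reaction energy and +17.5 kcal/mol that of the trifluoromethyl member's; with its sign, the difference is +2.4 kcal/mol before and +1.0 kcal/mol after the change, 1.4 kcal/mol apart.

In this class, where 335 pairs of 231 reactions are counted, signs aside, the median is 18.8 kcal/mol for a reaction energy's shift and 0.5 kcal/mol for a difference's change, and 1.1 kcal/mol bounds the change in eight pairs out of ten; ranking is possible in electronic energy for 218 pairs: in free energy the ranking comes out the same in 202, opposite in none, too close to call in 16; the pairs counted for the class include this pair.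

Looking ahead to the next pair of this class, take the difference in free energy to be its value in electronic energy: within 1.1 kcal/mol of that value eight times out of ten; the ranking is kept in 202 of 218 ranked pairs; a difference changes by 0.5 kcal/mol in the median, a reaction energy on its own shifts by 18.8 kcal/mol: at least twice as much; what is measured is the change of the kind of energy, not the error of the harmonic treatment.

This pair's own difference changes by 1.4 kcal/mol between the two settings, outside the rule's 1.1 kcal/mol; the ranking that can be given in electronic energy, with the isobutyl member lower, is too close to call in free energy.

How often such an estimate holds was counted on some computed cases of the class; for further cases it may hold less often.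

With the geometries unchanged, a better level, ωB97M-V/def2-TZVP, gives electronic reaction energies of -59.4 kcal/mol for the isobutyl member and -56.4 kcal/mol for the trifluoromethyl member.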